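The methyl member is drawn as `Clc1ccc([C:5]([CH:10]=[C:3]=[O:6])=[O:1])cc1.C[CH:4]=[O:2]>>C[C@@H:4]1[O:1][C:5](c2ccc(Cl)cc2)=[CH:10][C:3](=[O:6])[O:2]1`, and the trifluoromethyl member as `Clc1ccc([C:5]([CH:10]=[C:3]=[O:6])=[O:1])cc1.FC(F)(F)[CH:4]=[O:2]>>FC(F)(F)[C@@H:4]1[O:1][C:5](c2ccc(Cl)cc2)=[CH:10][C:3](=[O:6])[O:2]1`.

The pair shown is made of two reactions of a single class: from left to right as drawn, a [4+2] cycloaddition of an alpha-oxoketene with a carbonyl compound to a 1,3-dioxin-4-one each time.

One group changes between the two: a methyl group on C4 in the methyl member, a trifluoromethyl group on C4 in the trifluoromethyl member. Everything else in the drawings is shared, so the bonds get told once for both. The left-hand side has two separate molecules. One is the alpha-oxoketene `[O:6]=[C:3]=[CH:10][C:5](=[O:1])c1ccc(Cl)cc1`: C3 carries O6 and is double-bonded to C10, C10 is joined to C5, and C5 is double-bonded to O1 and carries the chlorophenyl ring. The other is the carbonyl compound, with its double bond between C4 and O2. The right-hand side is one molecule with a six-membered ring. Its ring atoms, in order, are C4, O1, C5, C10, C3 and O2. Two new bonds close that ring: O1-C4 forms and C3-O2 forms. O1-C5 drops to a single bond, C4-O2 drops to a single bond, and C10-C3 drops to a single bond. C5-C10 rises to a double bond. On the left, the changed group sits directly on C4, the carbonyl carbon, an atom whose bonds change. On the right, it sits on that same C4, now the ring carbon between O1 and O2.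

One definition serves both members: right-hand side less left-hand side, taken between the separate, relaxed molecules of the two sides; the four numbers rest on the structures optimised at B3LYP-D3(BJ)/def2-SVP; neither the kind of energy nor the medium changes: each number is an electronic reaction energy in the gas phase; two reaction energies within 1.0 kcal/mol of each other are too close to call; otherwise the more negative one is named as the lower.

Taken at B3LYP/def2-SVP, the reaction energy is -29.5 kcal/mol in the methyl member's case and -31.1 kcal/mol in the trifluoromethyl member's: the trifluoromethyl member is lower in reaction energy by 1.6 kcal/mol.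

At B3LYP-D3(BJ)/def2-SVP the reaction energy of the methyl member is -34.4 kcal/mol and that of the trifluoromethyl member -36.3 kcal/mol: a difference of 1.9 kcal/mol, and the trifluoromethyl member lies lower.

The difference, the trifluoromethyl member's reaction energy less the methyl member's, is what a formal exchange would cost or give: the trifluoromethyl member's reaction forwards together with the methyl member's backwards.

The methyl member's reaction energy shifts by -4.9 kcal/mol between B3LYP/def2-SVP and B3LYP-D3(BJ)/def2-SVP; the trifluoromethyl member's shifts by -5.2 kcal/mol; the difference reads -1.6 kcal/mol at B3LYP/def2-SVP and -1.9 kcal/mol at B3LYP-D3(BJ)/def2-SVP and so changes by 0.3 kcal/mol.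

In this class, where 824 pairs of 468 reactions are counted, signs aside, the median is 5.6 kcal/mol for a reaction energy's shift and 0.5 kcal/mol for a difference's change, and 1.1 kcal/mol bounds the change in eight pairs out of ten; a lower member can be named at B3LYP/def2-SVP in 568 pairs: at B3LYP-D3(BJ)/def2-SVP the same member is lower in 499, the other in 1, and the call is too close in 68; this pair is part of that count.

For one more pair from the class, the difference at B3LYP-D3(BJ)/def2-SVP can be put equal to the one at B3LYP/def2-SVP, a rule that is off by 1.1 kcal/mol or less eight times out of ten; in 499 of the 568 ranked pairs the lower member stays the same; the 0.5 kcal/mol of a difference compares with 5.6 kcal/mol for a reaction energy on its own: at least double; whether either level is right in itself, these counts do not say.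

Held against that rule, this pair's difference changes by 0.3 kcal/mol, within the rule's 1.1 kcal/mol; at B3LYP/def2-SVP as at B3LYP-D3(BJ)/def2-SVP, the lower reaction energy belongs to the trifluoromethyl member.

How often such an estimate holds was counted on some computed cases of the class; for further cases it may hold less often.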